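What exactly changes, atom by atom, when this sulfur compound with a propargyl group on oxygen rearranges?

Let us go slowly and begin with the drawing: `c1cc(C[S:1][O:6][CH2:4][C:3]#[CH:2])ccn1>>c1cc(C[S@@:1]([CH:2]=[C:3]=[CH2:4])=[O:6])ccn1`.

The step drawn here, read from left to right, is a [2,3]-sigmatropic rearrangement of a propargylic sulfenate to an allenyl sulfoxide.

Start on the left, with the groups around the reacting atoms. S1 has two single bonds, one to O6 and one to a methylene group. That methylene group links S1 to a pyridine ring, a six-membered ring with one nitrogen, at the ring carbon opposite the nitrogen. Neither the methylene group nor the pyridine ring has a bond that changes in this step. O6 has single bonds to S1 and C4. C4 is a methylene carbon with two hydrogens, and it links O6 to the alkyne. In the alkyne, C3 and C2 share a triple bond; C3 bears no hydrogen, and C2 is the terminal carbon with one hydrogen. The reacting atoms therefore run in a chain: S1, O6, C4, C3, C2. The two ends of this chain, S1 and C2, are unbonded in the reactant.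

Now for the bonds. C2-S1 forms, joining those two ends. C4-O6 breaks. C3-C4 rises to a double bond, and O6-S1 rises to a double bond. C2-C3 goes from a triple bond to a double bond. At the saddle point, the reacting atoms form a ring of five atoms.

The product, `[CH2:4]=[C:3]=[CH:2][S@@:1](=[O:6])Cc1ccncc1`, is a sulfoxide with an allenyl group: S1 now bears doubly bonded O6, the pyridinylmethyl group and C2, and C3 stands between two double bonds, with C4 as a terminal methylene carbon.

Both barriers count from the reactant at its lowest located minimum, at B3LYP-D3(BJ)/def2-SVP in the gas phase, with geometries and harmonic frequencies of that level; in this class one molecule passes through the saddle point.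

Vibrations keep half a quantum each even at absolute zero: the zero-point energy; its change on the way to the saddle point goes into the barrier.

The barrier goes from 21.7 kcal/mol in electronic energy to 20.2 kcal/mol with zero-point energy: by -1.5 kcal/mol.

Over 66 counted reactions of the class: a median of -1.5 kcal/mol, -1.8 kcal/mol to -1.3 kcal/mol for four in five.

Among these reactions a correction of -1.5 kcal/mol brought the electronic barrier to the one with zero-point energy, within a margin of 0.3 kcal/mol, in at least four cases in five.

Here: 20.2 kcal/mol with the median correction, 20.2 kcal/mol by the calculation: 0.0 kcal/mol apart, inside the margin.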